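Bonds to account for in `FC(F)(F)C(F)(F)[C@H:7]([C:3]#[CH:2])[O:4][CH:1]=[CH2:5]>>FC(F)(F)C(F)(F)[CH:7]=[C:3]=[CH:2][CH2:5][CH:1]=[O:4]`: C5-C2 has to be made, and O4-C7 has to be broken. The step drawn here, read from left to right, is a propargyl Claisen-type [3,3]-sigmatropic rearrangement to an allene.

Start with what the reactant, `[CH:2]#[C:3][C@H:7]([O:4][CH:1]=[CH2:5])C(F)(F)C(F)(F)F`, actually is. It's an ether: O4 links C7 on one side to C1 on the other. C1 carries one hydrogen and is double-bonded to C5, a methylene end. C7 is the stereocentre, and it bears one hydrogen, the pentafluoroethyl group, O4 and C3. C3 is triple-bonded to C2, the terminal alkyne carbon, which carries one hydrogen. Note that C5 and C2 are the two outer carbons of the reacting chain, which runs C5, C1, O4, C7, C3, C2. At the saddle point these reacting atoms form a ring of six atoms.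

Four other bonds change along with the two named at the start. C1-O4 rises to a double bond. C5-C1 drops to a single bond. C7-C3 rises to a double bond. C3-C2 goes from triple to double. The pentafluoroethyl group stays on C7 throughout, and its own bonds are untouched.

The product, `[O:4]=[CH:1][CH2:5][CH:2]=[C:3]=[CH:7]C(F)(F)C(F)(F)F`, has two new features: an aldehyde at C1, with O4 as its carbonyl oxygen, and an allene running C7, C3, C2. C7 now bears one hydrogen and the pentafluoroethyl group at one end of the allene. C2 bears one hydrogen and C5 at the other, and C5 is now a methylene bridging the allene and the aldehyde carbon.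

Gas phase, electronic energies, barriers from the reactant at its lowest located minimum; the geometries come from B3LYP-D3(BJ)/def2-SVP. From B3LYP-D3(BJ)/def2-SVP to ωB97M-V/def2-TZVP this step's barrier goes from 25.6 kcal/mol to 30.3 kcal/mol: by +4.7 kcal/mol. The class's own record, 112 steps computed alike: a median move of +4.7 kcal/mol, eight of ten from +4.0 kcal/mol to +6.5 kcal/mol: this step lies inside that span. For a next step of this class computed alike: add the class's median to the barrier at B3LYP-D3(BJ)/def2-SVP and allow for 1.8 kcal/mol: so near the sum came to the barrier at ωB97M-V/def2-TZVP in eight of ten or more of these steps. For this step the sum is 30.3 kcal/mol and the barrier at ωB97M-V/def2-TZVP 30.3 kcal/mol: 0.0 kcal/mol apart, within the allowance.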